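Take the ring of atoms in which the bonds change: at the saddle point of this step the reacting atoms form a ring of six, and you can find them in the reaction as drawn, `CO[C@H:2]([CH:6]=[CH2:8])[O:7][C:1]#[N:9]>>CO/[CH:2]=[CH:6]/[CH2:8][N:9]=[C:1]=[O:7]`. The step drawn here, read from left to right, is a [3,3]-sigmatropic rearrangement of an allylic cyanate or thiocyanate to an isocyanate or isothiocyanate.

What is the starting molecule? It is an open chain with one stereocentre, C2. That carbon bears a hydrogen, a methoxy group, a vinyl group made of C6 and C8, and the oxygen O7. O7 links C2 to C1, and C1 is joined to N9 by a triple bond, so the cyanate group is attached to C2 through its oxygen. In the vinyl group, C6 bears one hydrogen and the terminal carbon C8 bears two.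

Now, which atoms make up the ring at the saddle point? Start from O7 and you pass through C1, N9, C8, C6 and C2, then back to O7. Which bonds are broken and made? O7-C2 breaks, and N9-C8 forms, joining the nitrogen of the cyano group to the terminal carbon of the vinyl group. What happens to the other four bonds? On the carbon side, C2-C6 rises to a double bond and C6-C8 drops to a single bond. On the other side, C1-O7 rises to a double bond and N9-C1 drops to a double bond. The methoxy group stays on C2, and none of its bonds changes.

And what stands on the right? It is an isocyanate: C1 has double bonds to both N9 and O7, and N9 is attached to the methylene carbon C8. C2 is now a doubly bonded carbon with no stereocentre, and it bears its hydrogen and its methoxy group on a double bond drawn trans.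

B3LYP-D3(BJ)/def2-SVP, gas phase, for energies, geometries and harmonic frequencies alike; in this class one molecule passes through the saddle point, and both barriers count from the reactant at its lowest located minimum. The energy that vibrations keep at absolute zero, the zero-point energy, differs between starting point and saddle point: that difference is added. 7.5 kcal/mol in electronic energy, 6.8 kcal/mol with zero-point energy: a correction of -0.7 kcal/mol. Four in five of 168 counted reactions of the class show a correction from -1.4 kcal/mol to -0.6 kcal/mol, median -0.9 kcal/mol. A margin of 0.5 kcal/mol around the electronic barrier less 0.9 kcal/mol took in at least four in five of these reactions: keep it for a further reaction. What the median correction gives here, 6.6 kcal/mol, misses the computed 6.8 kcal/mol by 0.2 kcal/mol: inside the margin.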